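The case under discussion is drawn as `C1/C(=C\Br)OC(=O)[C@@H]([N:1]1CC#C)c1ccccc1.c1cc(ccc1[CH2:3][Br:2])F>>C#CC[N@+:1]1([CH2:3]c2ccc(F)cc2)C/C(=C\Br)OC(=O)[C@@H]1c1ccccc1.[Br-:2]`. The forecaster thought of charge before anything else: turning two neutral molecules into a cation and a bromide anion should be costly. It reasoned that only a strongly stretched carbon-bromine bond at the saddle point would let the growing attraction of the ion pair repay that cost. The forecaster judged N1 to be a poor nucleophile. It reasoned that the propargyl group and the neighbouring ring carbons would reduce the electron density on that nitrogen, and that its substituents would have to press closer together at the transition state. The forecaster expected help from the other partner: the aromatic ring should ease the nearly planar carbon at C3, and bromide should be a good leaving group. It concluded from these costs and aids how high the barrier should be. The forecaster reasoned that the looseness at the benzylic carbon would keep the nitrogen somewhat back from C3 in the transition structure.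

The substrate's ring has six atoms. N1 carries two ring carbons and the propargyl group. In the fluorobenzyl bromide, C3 is the benzylic carbon that carries Br2. In the product, N1 bears four carbon substituents and a positive charge, and Br2 stands apart as bromide. The drawing shows a substitution of halide by a tertiary amine.

The neural network potential OrbMol v2 supplied the energies and geometries. Barriers start from the partners' complex, in gas-phase free energy (298 K and 1 atm, low modes treated after Grimme), unless noted. This step carries a 38.7 kcal/mol barrier. The blind forecast of 28.0 kcal/mol for the barrier lies 10.7 kcal/mol under the calculated value. One initial conformer lies behind the barrier.

The charges and the Wiberg bond orders are those of GFN2-xTB. N1-C3 is the new bond. The product has N1-C3 at 1.54 Å in the path's last minimum. The saddle point shows N1-C3 of length 1.89 Å at the saddle point. The guess of 2.05 Å for N1-C3 is 0.16 Å longer than the calculated value. The same structure holds N1-C3 with a bond order of 0.42. On the charges, the substrate has given up charge at the transition state, and the fluorobenzyl bromide has taken up charge at the transition state.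

C3-Br2 breaks in this step. The reactant side has C3-Br2 of length 1.97 Å at the reactant end of the path. The transition state holds C3-Br2 with a bond order of 0.38 at the saddle and a C3-Br2 distance of 2.71 Å in the transition structure. The forecast of 2.55 Å for C3-Br2 is 0.16 Å shorter than the calculated value. The potential approximates ωB97M-V in def2-TZVPD.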